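`C1CO[B:9]([CH2:5][CH:8]=[CH2:6])O1.C1CC1[CH:7]=[O:1]`

Notes to self on the allylboration step. Bonds to make: C6-C7 forms between the terminal alkene carbon of the allyl group and the aldehyde carbon, and B9-O1 forms between boron and the aldehyde oxygen. Bond to give up: C5-B9 breaks, the link that holds the allyl methylene on boron. Inside the allyl unit the double bond moves over: C8-C5 rises to a double bond, and C6-C8 drops to a single bond. On the aldehyde side O1-C7 drops to a single bond.

The players are the allyl boronate `C1CO[B:9]([CH2:5][CH:8]=[CH2:6])O1` and the cyclopropyl aldehyde `C1CC1[CH:7]=[O:1]`. Boron sits in a five-membered ring with two oxygens, and that ring is carried through untouched. So is the cyclopropane, which hangs on C7. The product is `C1CO[B:9]([O:1][C@@H:7](C2CC2)[CH2:6][CH:8]=[CH2:5])O1`, a borate ester in which C7 is now a stereocentre bearing O1, the cyclopropyl group and the new allyl chain. Counting round the reacting atoms gives O1, C7, C6, C8, C5 and B9, so the transition state holds a ring of six atoms, and the calculation has it as a chair.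

Questions to carry along the path. Where do the atoms stand at the start of the stretch in which the bonds change? Where on that stretch does the transition state lie? How high is the barrier? Does boron take up O1 and let go of C5 in some order?

Bookkeeping for everything below: the charges are IAO charges and the bond orders are of Wiberg's kind, in the IAO basis. For the energies, barriers are counted from the complex of the two partners; unless something else is named they are given in electronic energy, in the gas phase, at B3LYP-D3(BJ)/def2-SVP.

Start at the reactant end, and look at the gap between boron and the oxygen, the gap between the two carbons that have to join, and the boron-carbon bond that has to go. In the calculation, 1% into the stretch of the path in which the bonds change, the electronic energy at B3LYP-D3(BJ)/def2-SVP in the gas phase stands at 2.3 kcal/mol above the complex of the two partners; C6-C7 is 3.11 Å long (bond order 0.02), B9-O1 is 2.16 Å long (0.19), C5-B9 is 1.59 Å long (0.93).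

Next stop is the middle of the stretch. Same three things to watch: the contact of boron with oxygen, the carbon-carbon distance, and the hold of boron on its methylene. Here 50% into that stretch the energy stands at 8.9 kcal/mol; C6-C7 is 2.43 Å long (bond order 0.18), B9-O1 is 1.59 Å long (0.62), C5-B9 is 1.67 Å long (0.77).

Where is the top? On the computed path the transition state lies at 60% of the stretch of the path in which the bonds change. Its character is worth noting too: judged by how far the bond changes have come, the transition state is central.

How high is it? The path itself shows a barrier in electronic energy above the complex of the two partners at B3LYP-D3(BJ)/def2-SVP in the gas phase that comes to 10.2 kcal/mol. A single point on the same geometry returns a barrier in electronic energy above the complex of the two partners at ωB97M-V/def2-TZVP//B3LYP-D3(BJ)/def2-SVP in the gas phase that comes to 12.9 kcal/mol.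

What does the product end look like, with the allyl group handed over? There, 100% into the stretch of the path in which the bonds change, the electronic energy at B3LYP-D3(BJ)/def2-SVP in the gas phase stands at 18.3 kcal/mol below the complex of the two partners; C6-C7 is 1.55 Å long (bond order 0.95), B9-O1 is 1.36 Å long (1.10), C5-B9 is 2.43 Å long (0.10).

Is there any stop on the way? According to the computed profile, the path runs in one stage.

The remaining question is the sequence at boron, the atom that takes on one partner and releases another. As for that, along the path B9-O1 changes before C5-B9.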